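Question: how closely can the barrier of the ring closure `C[c:4]1o[c:6](N)[c:8](O)[c:1]1N>>C[C:4]12O[C:6]1(N)[C:8](O)=[C:1]2N` be estimated from reactions that change the same bonds, and how does that estimate compare with the calculation for the case itself?

Answer. Begin with the bonds. The reactant `C[c:4]1o[c:6](N)[c:8](O)[c:1]1N` is a ring of five atoms, four carbons and one oxygen, in which C4 and C6 both sit next to the oxygen. C4 bears a methyl group, C6 and C1 an amino group apiece, and C8 a hydroxyl group. In the product `C[C:4]12O[C:6]1(N)[C:8](O)=[C:1]2N` a new bond C6-C4 forms across the ring, so the oxygen, C4 and C6 now make up a ring of three atoms, while C4, C6, C8 and C1 make up a ring of four. No bond breaks. Along the carbon chain the drawings show the rest: C6-C8 drops to a single bond, C8-C1 rises to a double bond, and C4-C1 drops to a single bond. Which other reactions change the same bonds?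

What makes these reactions one class: C6-C4 forms, and C6-C8 and C8-C1 and C4-C1 change their bond order; one reactant molecule; the RGD1 data set, computed anew at B3LYP-D3(BJ)/def2-SVP. Nothing else is shared by rule. The numbers of the class are counted over the 39 reactions of this class from the RGD1 data set that we have computed anew, each with a path of our own that joins its two ends.

How good is such a collection as a basis for estimating? For what follows, energies are given in electronic energy at ωB97M-V/def2-TZVP//B3LYP-D3(BJ)/def2-SVP in the gas phase, unless something else is named, and a barrier is counted from the minimum at the reactant end of the path. The test is to predict one barrier from the others, and it yields a mean absolute error of 5.7 kcal/mol for the card's own estimate of the barrier in electronic energy (the median of the other members), each member left out in turn. Counted by hits, for 23% of the members the left-out estimate lies within two kcal/mol of the calculated barrier.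

Where does the collection lie? Its anchor is a median barrier of the class of 86.2 kcal/mol in electronic energy above the minimum at the reactant end of the path. The spread around it is marked at one end by a 10th-percentile barrier of the class of 75.5 kcal/mol and at the other by a 90th-percentile barrier of the class of 91.3 kcal/mol. The products lie at a median reaction energy of the class of 57.2 kcal/mol in electronic energy.

What does this give for the present case? Here the class card's estimate of 86.3 kcal/mol for the barrier in electronic energy above the minimum at the reactant end of the path at ωB97M-V/def2-TZVP//B3LYP-D3(BJ)/def2-SVP in the gas phase, made without this reaction, came out 9.7 kcal/mol too high.

Now the case's own energies. The path computed for this ring closure has a 76.6 kcal/mol barrier in electronic energy above the minimum at the reactant end of the path at ωB97M-V/def2-TZVP//B3LYP-D3(BJ)/def2-SVP in the gas phase. Its two ends are separated by a reaction energy of 52.3 kcal/mol in electronic energy between the minima at the two ends of the path at ωB97M-V/def2-TZVP//B3LYP-D3(BJ)/def2-SVP in the gas phase. On the position along the path, the saddle point is early.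

How far apart are C6 and C4 at the top of the path? The collection shows a median C6-C4 length of 1.86 Å at the transition states of the class. For the present reaction, the class card's estimate of 1.86 Å for C6-C4 at the transition state, made without this reaction, came out 0.02 Å too short. The optimised saddle point itself has C6-C4 measuring 1.88 Å at the transition state.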